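Read the two sides as drawn: `C1CC2CC[N:8]1C[C@@H]2Cc1cc2ccccc2s1.[CH3:7][Cl:4]>>c1ccc2sc(C[C@H]3C[N@+:8]4([CH3:7])CC[C@H]3CC4)cc2c1.[Cl-:4]`. N8 is the bridgehead of a bicyclic amine, bonded to three ring carbons and to no hydrogen. One of those carbons is a methylene; its ring neighbour bears a methylene link to the carbon next to sulfur in a benzothiophene. C7 carries three hydrogens and Cl4. N8-C7 forms and C7-Cl4 breaks. In the product N8 bears four carbons and a formal positive charge, and Cl4 is chloride. The drawing shows a halide displacement at carbon by a tertiary amine.

How high is the barrier of this step, and what does the figure change to with another kind of energy or another zero? As for the figures, counting starts at the isolated molecules, in gas-phase electronic energy, unless said otherwise. The origin of both energies and geometries is a neural network potential named OrbMol v2. The computation finds a barrier that comes to 23.9 kcal/mol above the separated molecules, in electronic energy. The path was followed from one initial conformer.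

What do thermal terms do to that figure? In the treatment of low modes after Grimme, the entropy of each vibration lies between that of a harmonic oscillator and that of a free rotor, the softer vibrations standing closer to the rotor, while zero-point energy and enthalpy stay harmonic. The barrier from the isolated molecules grows by 12.2 kcal/mol as free energy (298 K, 1 atm, low modes treated after Grimme) replaces electronic energy. In the calculation the step then shows a barrier that comes to 36.1 kcal/mol above the separated molecules, in free energy.

The zero can move too. What does the barrier read once the two partners are counted as a pair? The computed step has a barrier that comes to 26.8 kcal/mol above the partners' complex, in electronic energy. The electronic barrier is 2.9 kcal/mol higher from the complex of the two partners than from the separated molecules. Beside these stands a barrier that comes to 29.6 kcal/mol above the partners' complex, in free energy. The potential aims to copy ωB97M-V with def2-TZVPD.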